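`CC(=O)OC[C@:9]1(C(F)(F)F)[CH2:6][C:1](=O)[O:5]1>>CC(=O)OC[C:9](C(F)(F)F)=[O:5].O=[C:1]=[CH2:6]`

`O=[N+]([O-])c1cccc([C@:9]2(C(F)(F)F)[CH2:6][C:1](=O)[O:5]2)c1>>O=[C:1]=[CH2:6].O=[N+]([O-])c1cccc([C:9](C(F)(F)F)=[O:5])c1`

The two reactions shown share their class: either one, taken from left to right as drawn, is a [2+2] cycloreversion of a beta-lactone to a ketene and a carbonyl compound.

The single change between the two structures is the group on C9: an acetoxymethyl group in the acetoxymethyl member, a 3-nitrophenyl group in the 3-nitrophenyl member. The left-hand side of each reaction holds one molecule, a beta-lactone whose four-membered ring runs from C1 through C6, C9 and O5 back to C1. C1 is the carbonyl carbon of that ring. The right-hand side holds two molecules: ketene, which contains C1 and C6, and a ketone, with C9 as its carbonyl carbon and O5 as its carbonyl oxygen. In both reactions, C6-C9 breaks and O5-C1 breaks, and the ring is gone. C6-C1 rises to a double bond, and C9-O5 rises to a double bond. On the left-hand side the changed group stands directly on C9, a ring atom whose bonds change. On the right-hand side it stands directly on C9 again, now the carbonyl carbon of the ketone, and the ketene holds no part of it. In the acetoxymethyl member a methylene carbon is the atom bonded to C9, and the ester oxygen stands on that methylene carbon. In the 3-nitrophenyl member a benzene ring carbon is the atom bonded to C9, and the nitro group stands at the meta position of that ring.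

Neither the level nor the medium changes: each number is a reaction energy at B3LYP-D3(BJ)/def2-SVP in the gas phase; both reaction energies are defined alike: the difference between the separate, relaxed molecules of the two sides, with the left-hand side subtracted; two reaction energies within 1.0 kcal/mol of each other are too close to call; otherwise the more negative one is named as the lower; the same structures, optimised at B3LYP-D3(BJ)/def2-SVP, are used for both kinds of energy, and the harmonic frequencies come from that level; the conditions behind a free energy are an ideal gas at 1 atm for each molecule, and 298.15 K; one molecule ends as two in both reactions: translation and rotation are gained at the cost of vibration, a gain of entropy that the free energy counts and the electronic energy does not. Taken in electronic energy, the reaction energy is 36.4 kcal/mol in the acetoxymethyl member's case and 31.5 kcal/mol in the 3-nitrophenyl member's; the two differ by 4.9 kcal/mol, with the 3-nitrophenyl member the lower. The acetoxymethyl member's reaction energy in free energy amounts to 18.5 kcal/mol, the 3-nitrophenyl member's to 14.3 kcal/mol: the 3-nitrophenyl member is lower in reaction energy by 4.2 kcal/mol. The 3-nitrophenyl member's reaction energy less the acetoxymethyl member's equals the energy of an exchange on paper, in which the 3-nitrophenyl member's reaction runs forwards and the acetoxymethyl member's backwards. The shifts from electronic energy to free energy are -17.9 kcal/mol (the acetoxymethyl member) and -17.2 kcal/mol (the 3-nitrophenyl member); the difference between the two changes by 0.7 kcal/mol, from -4.9 kcal/mol to -4.2 kcal/mol. The count for this class covers 170 pairs built from 138 reactions: the median sizes are 17.6 kcal/mol for the shift of a reaction energy and 0.6 kcal/mol for the change of a difference; in eight pairs out of ten the change stays at 1.1 kcal/mol or less; a lower member can be named in electronic energy in 136 pairs: in free energy the same member is lower in 124, the other in none, and the call is too close in 12; this pair is part of that count. For a pair of the class that was not counted, take the difference as it stands in electronic energy and use that value in free energy: eight pairs out of ten stay within 1.1 kcal/mol; the ranking is kept in 124 of 136 ranked pairs; the 0.6 kcal/mol of a difference compares with 17.6 kcal/mol for a reaction energy on its own: at least double; the 1.1 kcal/mol reflects how the differences scatter, not how accurate the harmonic treatment is. This pair: a change of 0.7 kcal/mol in the difference, within the 1.1 kcal/mol that covers eight pairs in ten; the 3-nitrophenyl member stays the lower member, in electronic energy and in free energy.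

How often such an estimate holds was counted on some computed cases of the class; for further cases it may hold less often.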